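Which bonds have to be made and broken in `FC(F)(F)c1cccc([C:3]#[N+:9][CH2-:2])c1.COC(=O)[C:8]#[N:7]>>COC(=O)[C:8]1=[N:7][CH2:2][N:9]=[C:3]1c1cccc(C(F)(F)F)c1`? Two bonds form, C3-C8 and C2-N7, and no bond of the drawing breaks outright. C8-N7 and C3-N9 are drawn triple on the left and double on the right, inside a new ring that also holds C2. The step drawn here, read from left to right, is a 1,3-dipolar cycloaddition of a nitrile ylide to a cyano group.

A sceptic has to ask what number belongs to this one saddle point. Which kind of energy is meant? Counted from which zero? How far does each choice move the figure? The convention comes before any figure: here the level is ωB97M-V/def2-TZVP//B3LYP-D3(BJ)/def2-SVP in the gas phase, energies are told in electronic energy and a barrier is measured from the separated molecules, save where something else is named. On that footing the saddle point carries a barrier that comes to 2.2 kcal/mol above the separated molecules, in electronic energy at ωB97M-V/def2-TZVP//B3LYP-D3(BJ)/def2-SVP in the gas phase.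

What has to be known next is what the vibrations do to that figure. Zero-point energy is the opening question, and the calculation finds a barrier that comes to 3.2 kcal/mol above the separated molecules, in electronic energy with zero-point energy at ωB97M-V/def2-TZVP//B3LYP-D3(BJ)/def2-SVP in the gas phase. And for enthalpy? Next comes a barrier that comes to 2.8 kcal/mol above the separated molecules, in enthalpy at ωB97M-V/def2-TZVP//B3LYP-D3(BJ)/def2-SVP in the gas phase. What of free energy in its harmonic form? The step now shows a barrier that comes to 16.7 kcal/mol above the separated molecules, in free energy (harmonic, 1 atm) at ωB97M-V/def2-TZVP//B3LYP-D3(BJ)/def2-SVP in the gas phase.

The softest vibrations invite a further question about how they are treated. The treatment of low modes after Grimme gives each vibration an entropy between that of a harmonic oscillator and that of a free rotor, closer to the rotor the softer the vibration, while zero-point energy and enthalpy stay harmonic. Treated so, the step has a barrier that comes to 17.6 kcal/mol above the separated molecules, in free energy (low modes after Grimme, 1 atm) at ωB97M-V/def2-TZVP//B3LYP-D3(BJ)/def2-SVP in the gas phase.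

Does the standard state matter as well? The harmonic treatment then yields a barrier that comes to 14.8 kcal/mol above the separated molecules, in free energy (harmonic, 1 M) at ωB97M-V/def2-TZVP//B3LYP-D3(BJ)/def2-SVP in the gas phase. With the low modes treated after Grimme, the same change of state yields a barrier that comes to 15.7 kcal/mol above the separated molecules, in free energy (low modes after Grimme, 1 M) at ωB97M-V/def2-TZVP//B3LYP-D3(BJ)/def2-SVP in the gas phase.

One choice remains open: where does the count begin? Two partners can start apart, or from the complex that they form. From that complex, the calculation arrives at a barrier that comes to 9.2 kcal/mol above the complex of the two partners, in electronic energy at ωB97M-V/def2-TZVP//B3LYP-D3(BJ)/def2-SVP in the gas phase. The same zero in free energy brings a barrier that comes to 11.1 kcal/mol above the complex of the two partners, in free energy (harmonic, 1 M) at ωB97M-V/def2-TZVP//B3LYP-D3(BJ)/def2-SVP in the gas phase. How far apart do the two zeros lie? Counted from the complex of the two partners the barrier in electronic energy at B3LYP-D3(BJ)/def2-SVP in the gas phase is 10.1 kcal/mol higher than counted from the separated molecules. One caution: in a basis of this size each partner borrows the other's basis functions once the two are close, which lowers the complex and the transition state by a few kcal/mol against the separated molecules (basis-set superposition).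

Where does the step lead? The step shows a reaction energy that comes to -62.1 kcal/mol between the minima at the two ends of the path, in electronic energy at ωB97M-V/def2-TZVP//B3LYP-D3(BJ)/def2-SVP in the gas phase. It also shows a reaction energy that comes to -55.2 kcal/mol between the minima at the two ends of the path, in electronic energy at B3LYP-D3(BJ)/def2-SVP in the gas phase.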